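`C/[C:9](=[N:8]/[NH:3]O)[CH2:1]C`

The bonds C1-H3, C1-C9 and N3-H3 are the ones to be made and broken in `C/[C:9](=[N:8]/[NH:3]O)[CH2:1]C>>C[CH3:1].C[C-:9]=[N+:8]=[N:3]O`. A class here gathers steps in which the same bonds change; in this step a carbon-hydrogen bond forms, a carbon-carbon bond breaks, a hydrogen-nitrogen bond breaks and a nitrogen-nitrogen single bond becomes a double bond; its fellow members are steps that start from one molecule, from a public data set, recomputed here. The sorting looks at the changing bonds and at which of them share an atom, at nothing beyond in the molecule; the members hold up to 10 non-hydrogen atoms. C1-H3 forms, joining the methylene carbon of an ethyl group to a hydrogen from nitrogen. The reactant `C[CH2:1]/[C:9](C)=[N:8]\[NH:3]O` is an open-chain molecule of seven non-hydrogen atoms. C9 carries a methyl group and the ethyl group, whose methylene carbon is C1, and is doubly bonded to N8. N8 bears no hydrogen and is singly bonded to N3. N3 carries a hydroxyl group and H3, its one hydrogen. C1-C9 breaks, which detaches the ethyl group from C9, and N3-H3 breaks, which strips N3 of H3. One molecule gives two products. One is ethane, `C[CH3:1]`, where C1 bears the former H3 in the position that C9 held. The other, `C[C-:9]=[N+:8]=[N:3]O`, is a chain of the methyl group, C9, N8, N3 and the hydroxyl group. In it N3-N8 rises to a double bond, N8 bears a formal positive charge, and C9 bears a formal negative charge and the methyl group as its one substituent. N3 now bears the hydroxyl group alone. One level throughout, B3LYP-D3(BJ)/def2-SVP, gas phase, geometries and harmonic frequencies included; in this class one molecule passes through the saddle point; each barrier is taken from the minimum at the reactant end of the path. No vibration is ever at rest; what all of them keep at absolute zero is the zero-point energy, and its change enters the barrier. This step has an electronic barrier of 79.1 kcal/mol; with zero-point energy it stands at 73.5 kcal/mol: a correction of -5.6 kcal/mol. Counted over 51 of the class's steps, the correction has a median of -5.3 kcal/mol; the middle four fifths reach from -6.0 kcal/mol to -4.7 kcal/mol; the step told here lies inside that range. An estimate for a further step of the class: its electronic barrier with 5.3 kcal/mol taken off, give or take 0.7 kcal/mol; at least four counted steps in five bear that out. Tried on this step: 79.1 kcal/mol with 5.3 kcal/mol taken off comes to 73.8 kcal/mol; the calculation gives 73.5 kcal/mol: 0.3 kcal/mol off, inside the margin.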